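In `C[C:2](=O)[N+:6](C)([O-:4])[CH:8](C)C` the nitrogen N6 carries four groups: the acetyl carbon C2, a methyl group, the oxide oxygen O4 and the isopropyl carbon C8. N6 is drawn with a positive formal charge and O4 with a negative one. C8 itself bears two methyl groups and one hydrogen, and C2 bears a methyl group and the carbonyl oxygen.

What has to happen to reach `C[C:2](=O)[N:6](C)[O:4][CH:8](C)C`? The isopropyl group changes its place from nitrogen to the neighbouring oxygen. C8-N6 breaks and C8-O4 forms, while N6 and O4 stay bonded to each other throughout. In the product both formal charges are gone, N6 has three substituents, and O4 links N6 to C8.

The whole change is written as `C[C:2](=O)[N+:6](C)([O-:4])[CH:8](C)C>>C[C:2](=O)[N:6](C)[O:4][CH:8](C)C`. The acetyl group and the methyl group on N6 keep their places as drawn.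

At which level were the structures found? The saddle point and the minima on both sides of it were optimised at B3LYP-D3(BJ)/def2-SVP in the gas phase. Every other level is an energy evaluation on those structures.

Before any energy is named, the convention: barriers are counted from the minimum at the reactant end of the path; unless something else is named they are given in electronic energy, in the gas phase, at B3LYP-D3(BJ)/def2-SVP.

How high is the climb for moving C8 from N6 to O4, and how does the number differ when the same structures are evaluated at other levels? The shifts are taken up one level at a time, starting with the level whose name is that of the geometry's own level minus the dispersion term.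

What does leaving out that term do? According to the calculation, in electronic energy in the gas phase, the change from B3LYP-D3(BJ)/def2-SVP to B3LYP/def2-SVP//B3LYP-D3(BJ)/def2-SVP lowers the barrier, counted from the minimum at the reactant end of the path, by 1.2 kcal/mol.

What does the next level do, which differs in both parts of its name? Here, in electronic energy in the gas phase, the change from B3LYP-D3(BJ)/def2-SVP to M06-2X/def2-TZVP//B3LYP-D3(BJ)/def2-SVP raises the barrier, counted from the minimum at the reactant end of the path, by 6.6 kcal/mol.

And the remaining level? For this one, in electronic energy in the gas phase, the change from B3LYP-D3(BJ)/def2-SVP to ωB97M-V/def2-TZVP//B3LYP-D3(BJ)/def2-SVP raises the barrier, counted from the minimum at the reactant end of the path, by 3.7 kcal/mol.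

Which barriers stand behind these shifts? In the same order of levels, keeping the structures of the saddle point and of the minima on both sides as B3LYP-D3(BJ)/def2-SVP gave them, the barrier in electronic energy above the minimum at the reactant end of the path in the gas phase is 47.9 kcal/mol at B3LYP-D3(BJ)/def2-SVP, 46.7 kcal/mol at B3LYP/def2-SVP, 54.5 kcal/mol at M06-2X/def2-TZVP and 51.6 kcal/mol at ωB97M-V/def2-TZVP.

What does the step release or cost between its two minima? The geometry's own level yields a -28.4 kcal/mol reaction energy in electronic energy between the minima at the two ends of the path at B3LYP-D3(BJ)/def2-SVP in the gas phase. Next comes a -31.5 kcal/mol reaction energy in electronic energy between the minima at the two ends of the path at B3LYP/def2-SVP//B3LYP-D3(BJ)/def2-SVP in the gas phase. The third level in the order has a -23.7 kcal/mol reaction energy in electronic energy between the minima at the two ends of the path at M06-2X/def2-TZVP//B3LYP-D3(BJ)/def2-SVP in the gas phase. The fourth level closes the series with a -24.1 kcal/mol reaction energy in electronic energy between the minima at the two ends of the path at ωB97M-V/def2-TZVP//B3LYP-D3(BJ)/def2-SVP in the gas phase.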